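`Fc1cccc(C[N+:3]([B-:8](F)(F)[CH2:6][CH:4]=[CH2:9])=[CH2:7])c1>>Fc1cccc(C[N:3]([B:8](F)F)[CH2:7][CH2:9][CH:4]=[CH2:6])c1`

`CC(=O)C[N+:3]([B-:8](F)(F)[CH2:6][CH:4]=[CH2:9])=[CH2:7]>>CC(=O)C[N:3]([B:8](F)F)[CH2:7][CH2:9][CH:4]=[CH2:6]`

Taken from left to right as drawn, each of the two reactions is a transfer of the allyl group from boron to the imine carbon within the adduct of an allylborane with an imine, over a ring of six, giving an aminoborane.

The labelled atoms and their connections are identical in the 3-fluorophenyl member and the acetyl member. On the left-hand side of each stands an adduct with two formal charges, positive on N3 and negative on B8. N3 is bonded to B8 and carries C7, a methylene end, through a double bond. B8 bears two fluorine atoms and the allyl group, in which C6 is the carbon on boron and the double bond lies between C4 and C9. The right-hand side of each is an aminoborane with no formal charges. C9-C7 is a new bond that the left-hand side lacks, and C6-B8 is lost. C4-C6 rises to a double bond, C9-C4 drops to a single bond, and N3-C7 drops to a single bond. N3 now carries a chain of four carbons, C7, C9, C4 and C6 in that sequence, with C6 as its methylene end. The one group that is changed is the substituent on the unlabelled methylene carbon bonded to N3: a 3-fluorophenyl ring in the 3-fluorophenyl member, an acetyl group in the acetyl member. On each side of both reactions this group stands further off, separated by that methylene carbon from N3, the nearest atom whose bonds change.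

Neither the kind of energy nor the medium changes: each number is an electronic reaction energy in the gas phase; reaction energies are ranked with their signs, the more negative being the lower, and not ranked at 1.0 kcal/mol or less apart; structures are not part of the comparison: reactants and products are those optimised at B3LYP-D3(BJ)/def2-SVP for both levels; either member's reaction energy is a difference between the reactant and the product, each at its lowest located minimum: right-hand side less left-hand side.

The 3-fluorophenyl member has a reaction energy of -25.5 kcal/mol at B3LYP/def2-SVP, the acetyl member one of -24.2 kcal/mol; the two differ by 1.3 kcal/mol, with the 3-fluorophenyl member the lower.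

The reaction energies at B3LYP-D3(BJ)/def2-SVP are -24.6 kcal/mol (the 3-fluorophenyl member) and -24.4 kcal/mol (the acetyl member): too close to call, the difference being 0.2 kcal/mol.

Run the acetyl member's reaction forwards and the 3-fluorophenyl member's backwards, on paper: the energy of that exchange is the acetyl member's reaction energy less the 3-fluorophenyl member's.

The shifts from B3LYP/def2-SVP to B3LYP-D3(BJ)/def2-SVP are +0.9 kcal/mol (the 3-fluorophenyl member) and -0.2 kcal/mol (the acetyl member); the difference between the two changes by 1.1 kcal/mol, from +1.3 kcal/mol to +0.2 kcal/mol.

In this class, where 182 pairs of 134 reactions are counted, a reaction energy shifts by 0.6 kcal/mol in the median, a difference by 0.6 kcal/mol (sizes only); eight in ten differences change by 1.5 kcal/mol at most; for the 123 pairs that can be ranked at B3LYP/def2-SVP, the ranking at B3LYP-D3(BJ)/def2-SVP is the same in 85, reversed in 3 and too close to call in 35; the pairs counted for the class include this pair.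

Given a further pair from this class, the difference at B3LYP-D3(BJ)/def2-SVP can be put equal to the one at B3LYP/def2-SVP, a rule that is off by 1.5 kcal/mol or less eight times out of ten; the lower member stays the lower in 85 of 123 pairs that can be ranked; single reaction energies are shifted no more than differences in this class: 0.6 kcal/mol against 0.6 kcal/mol in the median; the accuracy of either level is not what these counts test.

For this pair the rule is off by 1.1 kcal/mol, a miss within the 1.5 kcal/mol that covers eight pairs in ten; the ranking that can be given at B3LYP/def2-SVP, with the 3-fluorophenyl member lower, is too close to call at B3LYP-D3(BJ)/def2-SVP.

How often such an estimate holds was counted on some computed cases of the class; for further cases it may hold less often.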